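Start with the drawing: `CC(=O)c1ccc(/[CH:7]=[CH:1]/[CH2:2][N:4]=[N+:8]=[N-:9])cc1>>CC(=O)c1ccc([C@H:7]([CH:1]=[CH2:2])[N:9]=[N+:8]=[N-:4])cc1`. On the left, the azide chain N4, N8, N9 hangs from the methylene carbon C2. C2 is joined to C1, and C1 has a double bond to C7, which bears a benzene ring with an acetyl group at the para position. On the right, the chain hangs from C7 by its other end, N9, and the double bond lies between C1 and C2. The step drawn here, read from left to right, is a [3,3]-sigmatropic shift of an allylic azide (Winstein rearrangement).

N9-C7 forms and N4-C2 breaks in the same step, while C2-C1 rises to a double bond and C1-C7 drops to a single bond. What I want to know is practical. How far apart are the two carbons and the azide ends at the top of the climb? Does the old bond go ahead of the new one? What does the move cost?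

Distances come first, and the calculation places N9-C7 at 2.13 Å and N4-C2 at 2.24 Å at the transition state. For scale, the path starts with N4-C2 measuring 1.48 Å at the reactant end of the path and ends with N9-C7 measuring 1.48 Å at the product end of the path.

How far has each bond come? By bond order is meant the Wiberg bond order in the IAO basis, by charge the IAO charge, at B3LYP-D3(BJ)/def2-SVP. N4-C2 stands at 71% of its change in bond order at the transition state, and N9-C7 stands at 36% of its change in bond order. Along the path N4-C2 changes before N9-C7. As for the whole path, the path has a single stage, and the saddle point is central.

What happens inside the azide chain, drawn alike on both sides? The optimised saddle point has N8-N9 with a bond order of 1.87 at the transition state and N4-N8 with a bond order of 1.94.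

Now the cost. Energies are given in free energy (harmonic, 1 M) at ωB97X-D/def2-TZVP//B3LYP-D3(BJ)/def2-SVP in the gas phase, unless something else is named, and a barrier is counted from the reactant at its lowest located minimum. The calculation gives a 30.1 kcal/mol barrier in free energy (harmonic, 1 M) above the reactant at its lowest located minimum at ωB97X-D/def2-TZVP//B3LYP-D3(BJ)/def2-SVP in the gas phase.

What happens with a solvent around the molecule? Going from the gas phase to the SMD (solvation model based on density) continuum model of acetonitrile at B3LYP-D3(BJ)/def2-SVP, in electronic energy, lowers the barrier, counted from the reactant at its lowest located minimum, by 2.0 kcal/mol.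

Where does the step end? The two sides are separated by a 3.8 kcal/mol reaction energy in free energy (harmonic, 1 M) between the separate, relaxed molecules of the two sides at ωB97X-D/def2-TZVP//B3LYP-D3(BJ)/def2-SVP in the gas phase.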